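The problem as it is set: take the step `C[C:4](=O)[CH2:1][C:8]1(C)C[CH:6]1C>>C[C:4](=O)[CH:6](C)C[C:8](C)=[CH2:1]`, in which one molecule rearranges into one isomer. How high is the barrier, and which of the two breaking bonds, C6-C8 or C4-C1, is further along at the transition state? The convention for the answer: what follows is electronic energy at B3LYP-D3/TZVP in the gas phase wherever nothing else is named, with each barrier counted from the reactant as the data set optimised it on its own. The RGD1 data set gives the energies, at B3LYP-D3/TZVP; ours, on the set's geometries, are the bond orders and charges, at B3LYP-D3(BJ)/def2-SVP; the set assigned the saddle point to this reaction with a trained classifier, and it reports no path followed from it at a DFT level. The data set lists this step in the opposite direction: the side told here as the reactant is the one that it lists as the product, and the barrier told here is counted from the data set's own energies of the saddle point and of that side.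

Which bonds change? In the reactant `C[C:4](=O)[CH2:1][C:8]1(C)C[CH:6]1C` the carbonyl carbon C4 is bonded to the methylene carbon C1, and C1 is bonded to C8, a carbon of the three-membered ring that also bears a methyl group. C6 is the ring carbon with one hydrogen and a methyl group. In the product `C[C:4](=O)[CH:6](C)C[C:8](C)=[CH2:1]` the ring is gone. C6-C8 breaks and C4-C1 breaks, while C6-C4 forms. C8-C1 rises to a double bond, which leaves C1 as a terminal methylene group. The acetyl group stands on C1 in the reactant and on C6 in the product.

What shape must the saddle point have? The four reacting atoms C4, C1, C8 and C6 form a ring of four atoms, each bonded or bonding to the next.

What would one expect from the structures alone? The forecaster reasoned that a four-membered array should be an unfavourable one, so the bonds should change very unevenly and the saddle point should have the character of two separated radical centres. It thought that cleavage of the acyl-methylene bond was the main cost, with scant new bonding expected to pay for it. It reasoned that the opening of the small ring should ease the process compared with a plain cleavage of such a bond, but that the barrier should remain high. The forecaster pictured the acetyl fragment as detached from C1 at the saddle point and expected a long C4-C1 distance. It expected the C6-C4 distance to be longer again, since it thought that bond making should come after bond breaking.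

How high is the barrier? The calculation gives a barrier in electronic energy at B3LYP-D3/TZVP in the gas phase (above the reactant as the data set optimised it on its own) that comes to 65.0 kcal/mol. On this height: the blind forecast of 58.0 kcal/mol for the barrier in electronic energy at B3LYP-D3/TZVP in the gas phase (above the reactant as the data set optimised it on its own) was 7.0 kcal/mol too low.

Where does the product lie? The calculation gives a reaction energy in electronic energy at B3LYP-D3/TZVP in the gas phase (between the molecules of the two sides, each as the data set optimised it on its own) that comes to -8.6 kcal/mol. For the back reaction it gives a 73.6 kcal/mol reverse barrier in electronic energy at B3LYP-D3/TZVP in the gas phase (above the product as the data set optimised it on its own).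

How is the acetyl carbon placed at the saddle point? The geometry shows lengths of 2.08 Å for C6-C8 and 1.67 Å for C4-C1 and 2.00 Å for C6-C4 at the transition state. On the bond to the methylene carbon: the forecast of 2.30 Å for C4-C1 was 0.63 Å too long. On the bond to the ring carbon: the forecast of 2.50 Å for C6-C4 was 0.50 Å too long. Of these two contacts of the acetyl carbon, C4-C1 at the transition state, 1.67 Å, is shorter than C6-C4, 2.00 Å.

How far has each bond changed? Lengths of unlike bonds are awkward to set against each other, and bond orders serve here; charges are IAO charges and bond orders are Wiberg bond orders in the IAO basis, at B3LYP-D3(BJ)/def2-SVP on the data set's geometries. The saddle point has C6-C8 with a bond order of 0.24 at the transition state and C4-C1 with a bond order of 0.73. The new bond appears as C6-C4 with a bond order of 0.52, and the bond that becomes the double bond as C8-C1 with a bond order of 1.16.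

What share of its whole change is that for each breaking bond? For the ring bond, C6-C8 has made 75% of its change in bond order. For the acyl-methylene bond, C4-C1 has made 26% of its change in bond order. The question of the two breaking bonds is decided: at the transition state, C4-C1 is less advanced than C6-C8.

Where does the saddle point stand overall? Across the bonds, the three forming and breaking bonds have made 52% of their change in bond order on average at the transition state, and this is a central transition state.

The answer: a barrier of 65.0 kcal/mol in electronic energy at B3LYP-D3/TZVP in the gas phase (above the reactant as the data set optimised it on its own); C6-C8 further along than C4-C1 at the transition state.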